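Start with the groups in `C[C:9]1=[C:6](c2cccnc2)[N:3](C)[C:1](=[O:7])[C:4]1=O>>C[C:9](/[C:6](c1cccnc1)=[N:3]/C)=[C:4]=O.[C-:1]#[O+:7]`. N3 carries a methyl group, so the ring nitrogen has three carbon neighbours: that methyl carbon, C1 and C6. C6 carries a pyridine ring, attached through the ring carbon one atom away from the pyridine nitrogen. C9 carries a methyl group as well. C1 and C4 are both carbonyl carbons: C1 is double-bonded to O7, and C4 is double-bonded to its own oxygen, which has no label. C1 therefore stands next to the methyl-bearing N3, and C4 next to the methyl-bearing C9. The pyridine ring on C6 stands next to both N3 and C9.

The reactant `C[C:9]1=[C:6](c2cccnc2)[N:3](C)[C:1](=[O:7])[C:4]1=O` has a five-membered ring of one nitrogen and four carbons. Going round it, the atoms are N3, C1, C4, C9, C6 and back to N3. The ring holds one carbon-carbon double bond, C9-C6, and the two carbonyl carbons are bonded directly to each other through C1-C4.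

The step drawn here, read from left to right, is a loss of carbon monoxide from a pyrrole-2,3-dione to an imidoylketene.

Now the bookkeeping for the step. The products are `C/[N:3]=[C:6](/[C:9](C)=[C:4]=O)c1cccnc1` and `[C-:1]#[O+:7]`. Two bonds break and none forms. N3-C1 breaks, and C1-C4 breaks. These are the two bonds that hold C1 in the ring, so C1 leaves with O7 as carbon monoxide and the ring is open. C1-O7 is a double bond on the left and is drawn as a triple bond on the right, with a formal minus charge on C1 and a formal plus charge on O7.

The remaining chain reorganises its bonds. N3-C6 rises to a double bond, which gives an imine carbon at C6 that still bears the pyridine ring, and N3 still bears its methyl group. C4-C9 rises to a double bond, which gives the ketene unit: C9 bears its methyl group and is double-bonded to C4, and C4 is double-bonded to its oxygen. C9-C6 drops to a single bond, and this bond now joins the ketene unit to the imine unit.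

At B3LYP-D3(BJ)/def2-SVP in the gas phase: electronic energies, counted from the minimum at the reactant end of the path; a bond's progress is the share made of its change in Wiberg bond order between the path's two ends. 50.4 kcal/mol up to the saddle point, +41.4 kcal/mol from end to end of the path. The saddle point has N3-C1 at 2.11 Å (bond order 0.30) and C1-C4 at 2.28 Å (bond order 0.23). At the saddle point the two breaking bonds have come 74% of their way on the mean; its class, 49 steps computed alike, has a median of 75%, with eight of ten from 71% to 78%: this step lies inside that span. Up to a reaction energy of +39.7 kcal/mol, their median, these steps make up the less uphill half, with saddle points at a median of 73%; the other half at 75%: in this class the bonds have come less far at the saddle points of the less uphill steps; this step is of the more uphill half. Its class beside two others computed alike, in the order of their median reaction energies; each gives that median and the median of how far the bonds have come at the saddle points: a diimide reduction of an alkene, 222 steps: -71.4 kcal/mol, 21%; a ring closure of an alpha-diazoimine to a 1,2,3-triazole, 54 steps: -22.4 kcal/mol, 20%; this step's class, 49 steps: +39.7 kcal/mol, 75%. Within 4 points of the median of this step's class: there lie eight of ten or more of its steps, and so much a next step of the class has to allow for; less far the less uphill that next step is. This step's reaction energy is better taken from ωB97M-V/def2-TZVP, which on the same geometries gives +32.3 kcal/mol. At ωB97M-V/def2-TZVP the median reaction energy for this step's class would be about +31 kcal/mol in place of +39.7 kcal/mol.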